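Of the four paths that join the diene `C=CC(=C)[Si](C)(C)C` and the aldehyde `O=CC(F)F`, which bonds does each make, how far have they come at each transition state, and what barrier does each path show?

Start with the drawn structures. In `C[Si](C)(C)[C:4]([CH:1]=[CH2:6])=[CH2:7]` the trimethylsilyl group sits on C4, an inner carbon of the diene. C4 also carries the methylene end C7, and the other inner carbon, C1, carries the methylene end C6. In `FC(F)[CH:5]=[O:2]` the difluoromethyl group sits on the carbonyl carbon C5, which is double-bonded to O2.

Each diene end has to find a partner on the carbonyl group, and two pairings exist. The para pairing is drawn as `C[Si](C)(C)[C:4]([CH:1]=[CH2:6])=[CH2:7].FC(F)[CH:5]=[O:2]>>C[Si](C)(C)[C:4]1=[CH:1][CH2:6][C@H:5](C(F)F)[O:2][CH2:7]1`: C6-C5 forms and C7-O2 forms. The meta pairing is drawn as `C[Si](C)(C)[C:4]([CH:1]=[CH2:6])=[CH2:7].FC(F)[CH:5]=[O:2]>>C[Si](C)(C)[C:4]1=[CH:1][CH2:6][O:2][C@H:5](C(F)F)[CH2:7]1`: C7-C5 forms and C6-O2 forms. Either way C1-C4 rises to a double bond, and C6-C1, C4-C7 and C5-O2 each drop to a single bond. Both new bonds end at atoms of the carbonyl group, and neither touches C4 or C1. The products are the rings `C[Si](C)(C)[C:4]1=[CH:1][CH2:6][C@H:5](C(F)F)[O:2][CH2:7]1` and `C[Si](C)(C)[C:4]1=[CH:1][CH2:6][O:2][C@H:5](C(F)F)[CH2:7]1`, each with six ring atoms, one of them oxygen. The oxygen sits between C5 and C7 in the para ring and between C5 and C6 in the meta ring. The trimethylsilyl group stays on C4 in each ring, next to C7 and C1.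

Each pairing then splits by name into an exo and an endo path, with the difluoromethyl group as the reference group. The four paths are exo para, endo meta, exo meta and endo para. Two questions stay open. How long are the new bonds at each transition state? And does any of the four barriers stand apart from the others?

By bond order is meant the Wiberg bond order in the IAO basis, by charge the IAO charge, at B3LYP-D3(BJ)/def2-SVP. The reacting atoms form a ring of six atoms at each transition state. The calculation locates one saddle point with C6-C5 at 2.08 Å and C7-O2 at 2.08 Å at the transition state of the exo para path. Another stands with C7-C5 at 2.01 Å and C6-O2 at 2.13 Å at the transition state of the endo meta path, and a further one with C7-C5 at 2.07 Å and C6-O2 at 2.11 Å at the transition state of the exo meta path. The remaining one has C6-C5 at 2.05 Å and C7-O2 at 2.09 Å at the transition state of the endo para path.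

Now the height of each of these saddle points. Energies are given in electronic energy at ωB97M-V/def2-TZVP//B3LYP-D3(BJ)/def2-SVP in the gas phase and a barrier is counted from the separated molecules, unless something else is named. The calculation comes to an 18.1 kcal/mol barrier in electronic energy above the separated molecules at ωB97M-V/def2-TZVP//B3LYP-D3(BJ)/def2-SVP in the gas phase on the exo para path. Next stands a 17.1 kcal/mol barrier in electronic energy above the separated molecules at ωB97M-V/def2-TZVP//B3LYP-D3(BJ)/def2-SVP in the gas phase on the endo meta path. Then comes an 18.4 kcal/mol barrier in electronic energy above the separated molecules at ωB97M-V/def2-TZVP//B3LYP-D3(BJ)/def2-SVP in the gas phase on the exo meta path. The remaining path has a 17.1 kcal/mol barrier in electronic energy above the separated molecules at ωB97M-V/def2-TZVP//B3LYP-D3(BJ)/def2-SVP in the gas phase on the endo para path.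

For the two endo paths, the barrier in electronic energy above the separated molecules at ωB97M-V/def2-TZVP//B3LYP-D3(BJ)/def2-SVP in the gas phase of the endo meta path and that of the endo para path lie 0.0 kcal/mol apart, which counts as about the same. The endo para path and the endo meta path lie too close to name a winner. Turning to the exo meta path, going from the exo meta path to the endo para path lowers the barrier in electronic energy above the separated molecules at ωB97M-V/def2-TZVP//B3LYP-D3(BJ)/def2-SVP in the gas phase by 1.3 kcal/mol, from 18.4 kcal/mol to 17.1 kcal/mol. Over all four paths the calculation spans a range of 1.3 kcal/mol between the lowest and the highest value of the barrier in electronic energy above the separated molecules at ωB97M-V/def2-TZVP//B3LYP-D3(BJ)/def2-SVP in the gas phase in the series.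

What sets the transition states apart? Their position on the path comes next: the transition state is early in all four paths. Which new bond has come further on the endo meta path? C7-C5 is further along than C6-O2 at the transition state of the endo meta path.

What charges does the carbonyl carbon carry at the four saddle points? The calculation has C5 with a charge of 0.12 e at the transition state of the exo para path and C5 with a charge of 0.13 e at the transition state of the endo meta path. Beside these stand C5 with a charge of 0.12 e at the transition state of the exo meta path and C5 with a charge of 0.14 e at the transition state of the endo para path. For the oxygen the four structures show O2 with a charge of -0.44 e at the transition state of the exo para path and O2 with a charge of -0.44 e at the transition state of the endo meta path. With them go O2 with a charge of -0.44 e at the transition state of the exo meta path and O2 with a charge of -0.44 e at the transition state of the endo para path.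

Finally, what are the reaction energies of the four paths? In rising order of the reaction energy in electronic energy between the separate, relaxed molecules of the two sides at ωB97M-V/def2-TZVP//B3LYP-D3(BJ)/def2-SVP in the gas phase: the endo para path, -36.3 kcal/mol, and the exo para path, -36.3 kcal/mol, about the same; the endo meta path, -34.5 kcal/mol, and the exo meta path, -34.5 kcal/mol, about the same.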